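In the reaction `CC(C)C/[N:1]=[CH:2]/[C:4](C)=[C:3](C)[CH3:6]>>CC(C)C[NH:1]/[CH:2]=[C:4](/C)[C:3](C)=[CH2:6]`, the imine nitrogen N1 carries an isobutyl group and is doubly bonded to C2, which bears one hydrogen and links to C4. C4 holds a methyl group and is doubly bonded to C3. C3 in turn holds two methyl groups, and one of these is C6, the carbon that bears the migrating hydrogen H6. On the product side N1 keeps its isobutyl group and carries the former H6, and C6 has become a methylene end.

The step drawn here, read from left to right, is a [1,5] sigmatropic shift of hydrogen from a methyl group, cis to the imine carbon and facing the lone pair of nitrogen, to the nitrogen of a 1-azadiene, giving a dienamine.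

The H6-C6 bond breaks and the H6-N1 bond forms in the same step. C2-N1 drops to a single bond and C4-C2 rises to a double bond; C3-C4 drops to a single bond and C6-C3 rises to a double bond.

How high should the barrier of this shift be? From the structures alone, the forecaster reasoned that a nitrogen terminus would make the barrier smaller than in an all-carbon chain. It thought the lone pair and the polarity of the imine would make the hydrogen comfortable in a partly protonic arrangement. It judged that the hydrogens on C6 would be somewhat activated as allylic hydrogens. For the balance of the step, the forecaster reasoned that the reactant would draw stability from its carbon-nitrogen double bond and its tetrasubstituted alkene. It reasoned that the product would trade these for a nitrogen-hydrogen single bond, a conjugated diene and a less stable terminal methylene. It thought conjugation of the amine nitrogen with the diene would compensate in part, and it concluded that the step would be uphill.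

Unless the sentence names something else, read every energy as electronic energy at ωB97M-V/def2-TZVP on geometries from B3LYP-D3(BJ)/def2-SVP in the gas phase and every barrier as measured from the reactant at its lowest located minimum. The calculation finds a barrier of 31.3 kcal/mol above the reactant at its lowest located minimum, in electronic energy at ωB97M-V/def2-TZVP//B3LYP-D3(BJ)/def2-SVP in the gas phase. The blind forecast of 31.0 kcal/mol for the barrier in electronic energy above the reactant at its lowest located minimum at ωB97M-V/def2-TZVP//B3LYP-D3(BJ)/def2-SVP in the gas phase lies 0.3 kcal/mol under the calculated value and counts as a hit.

Each figure below belongs to the same saddle point and the same reactant, and what changes from one to the next is the kind of energy. Zero-point energy comes first, with a barrier of 28.6 kcal/mol above the reactant at its lowest located minimum, in electronic energy with zero-point energy at ωB97M-V/def2-TZVP//B3LYP-D3(BJ)/def2-SVP in the gas phase. The enthalpy comes next, with a barrier of 27.9 kcal/mol above the reactant at its lowest located minimum, in enthalpy at ωB97M-V/def2-TZVP//B3LYP-D3(BJ)/def2-SVP in the gas phase.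

The free energy of activation is the Gibbs free energy of the saddle point minus that of the reactant, the quantity that enters the rate constant of the step. The harmonic treatment of the vibrations yields a barrier of 29.9 kcal/mol above the reactant at its lowest located minimum, in free energy (harmonic, 1 atm) at ωB97M-V/def2-TZVP//B3LYP-D3(BJ)/def2-SVP in the gas phase. The treatment of the low modes after Grimme yields a barrier of 29.5 kcal/mol above the reactant at its lowest located minimum, in free energy (low modes after Grimme, 1 atm) at ωB97M-V/def2-TZVP//B3LYP-D3(BJ)/def2-SVP in the gas phase. A change of standard state comes last: the harmonic figure becomes a barrier of 29.9 kcal/mol above the reactant at its lowest located minimum, in free energy (harmonic, 1 M) at ωB97M-V/def2-TZVP//B3LYP-D3(BJ)/def2-SVP in the gas phase, and the Grimme figure becomes a barrier of 29.5 kcal/mol above the reactant at its lowest located minimum, in free energy (low modes after Grimme, 1 M) at ωB97M-V/def2-TZVP//B3LYP-D3(BJ)/def2-SVP in the gas phase.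

Where does the step lead? The path closes with a reaction energy of 1.5 kcal/mol between the minima at the two ends of the path, in electronic energy at ωB97M-V/def2-TZVP//B3LYP-D3(BJ)/def2-SVP in the gas phase. Beside it stands a reaction energy of 1.4 kcal/mol between the minima at the two ends of the path, in electronic energy at B3LYP-D3(BJ)/def2-SVP in the gas phase. Last comes a reaction energy of 4.4 kcal/mol between the reactant and the product, each at its lowest located minimum, in electronic energy at ωB97M-V/def2-TZVP//B3LYP-D3(BJ)/def2-SVP in the gas phase. The blind forecast of 4.0 kcal/mol for the reaction energy in electronic energy between the reactant and the product, each at its lowest located minimum at ωB97M-V/def2-TZVP//B3LYP-D3(BJ)/def2-SVP in the gas phase lies 0.4 kcal/mol under the calculated value and counts as a hit.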